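`CC(C)C[C:6]1=[CH:4]CCC[C@@H:9]1[N:8]=[N+:2]=[N-:1]`

An azide group on C9 and an isobutyl group on the neighbouring ring carbon C6 are the substituents at the reacting atoms of `CC(C)C[C:6]1=[CH:4]CCC[C@@H:9]1[N:8]=[N+:2]=[N-:1]>>CC(C)C[C:6]1=[CH:9]CCC[C@H:4]1[N:1]=[N+:2]=[N-:8]`. The step drawn here, read from left to right, is a [3,3]-sigmatropic shift of an allylic azide (Winstein rearrangement). The two sides of this step are mirror images of one molecule, which a drawing without stereo marks does not show: the step is degenerate. The reactant is a cyclohexene, a ring of six carbons with one double bond. C6 and C4 share that double bond, and C4 bears one hydrogen. Three methylene groups link C4 to C9 and complete the ring. C9 bears one hydrogen beside the azide group, whose chain runs from N8 through N2 to the terminal N1, with a formal positive charge on N2 and a formal negative charge on N1. The product is a cyclohexene whose double bond joins C9 and C6, and C9 bears one hydrogen there. C4 bears the azide group beside its hydrogen, and the chain now runs from N1 through N2 to the terminal N8, which holds the formal negative charge. N1-C4 forms as the new bond, and N8-C9 breaks. C9-C6 rises to a double bond and C6-C4 drops to a single bond. The geometries come from B3LYP-D3(BJ)/def2-SVP and stay the same at both levels; by reaction energy is meant the difference between the reactant and the product, each at its lowest located minimum; electronic energies in the gas phase are used throughout. For this step the calculation gives a reaction energy of -0.2 kcal/mol at B3LYP-D3(BJ)/def2-SVP and of 0.2 kcal/mol at ωB97M-V/def2-TZVP; that is a shift of +0.4 kcal/mol; the two levels give the reaction energy opposite signs. In this class, with 108 steps counted, shifts run from -2.5 kcal/mol to -0.5 kcal/mol in eight cases of ten, with a median of -1.6 kcal/mol; not among those counted, this step lies over that span. With a further step of this class in hand, the class's rule gives its reaction energy at ωB97M-V/def2-TZVP as the one at B3LYP-D3(BJ)/def2-SVP less 1.6 kcal/mol, allowing 1.1 kcal/mol, that span's farthest reach from its median; such a margin covers the move from one level to the other and says nothing of the error left at the second. Worked on this step, -0.2 kcal/mol less 1.6 kcal/mol makes -1.8 kcal/mol, where ωB97M-V/def2-TZVP gives 0.2 kcal/mol; 2.0 kcal/mol apart, outside the margin.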